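`C[O:2][C:4](=[O:9])/[C:8](C)=[C:3](\C)N`

Two bonds carry this reaction: C3-O2 forms and C4-O2 breaks. The starting structure is `C[O:2][C:4](=[O:9])/[C:8](C)=[C:3](\C)N`, and the product is `C[O:2][C:3](C)(N)[C:8](C)=[C:4]=[O:9]`. In the reactant the methoxy oxygen O2 is bonded to the ester carbon C4, which bears the carbonyl oxygen O9 and is joined to C8. C8 in turn is doubly bonded to C3, the carbon that holds the amino group and a methyl group. In the product O2 is bonded to C3, and C4 is left with two double bonds as drawn, one to C8 and one to O9. So the methoxy group moves from one end of a three-carbon chain to the other. The drawn structures also show that C8-C3 drops to a single bond and that C4-C8 rises to a double bond. The reacting atoms O2, C4, C8 and C3 close a ring of four atoms at the transition state.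

What has to be known before this can be called understood? Where along the path does the top of the energy profile lie? How high is it? Does the oxygen let go of one carbon while it takes hold of the other, or does one event wait for the other?

None of these questions can be put to a number until the conventions are fixed. For the energies, the level is B3LYP-D3(BJ)/def2-SVP in the gas phase and the energies are given in electronic energy, unless something else is named; a barrier is counted from the minimum at the reactant end of the path. For the bonds, bond orders are Wiberg bond orders in the IAO basis and charges are IAO charges.

The thing to look at near the start of the stretch is how O2 stands relative to its two carbon partners, and what the molecule has paid in energy to be there. The calculation gives a point for this: 24% into the stretch of the path in which the bonds change, the electronic energy at B3LYP-D3(BJ)/def2-SVP in the gas phase stands at 35.7 kcal/mol above the minimum at the reactant end of the path; C3-O2 is 2.31 Å long (bond order 0.07), C4-O2 is 1.44 Å long (0.88).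

Next comes the question of the summit. According to the calculation, the transition state comes at 66% of the stretch of the path in which the bonds change. Its height comes out as a 48.5 kcal/mol barrier in electronic energy above the minimum at the reactant end of the path at B3LYP-D3(BJ)/def2-SVP in the gas phase. A sceptic asks whether that height is a property of one functional alone; the single-point check on the same geometry gives a 48.6 kcal/mol barrier in electronic energy above the minimum at the reactant end of the path at ωB97M-V/def2-TZVP//B3LYP-D3(BJ)/def2-SVP in the gas phase.

What does the oxygen look like once the summit is passed? The same two distances and the same two bond orders are the things to read again, now on the product side of the top. There the calculation finds this: 76% into the stretch of the path in which the bonds change, the electronic energy at B3LYP-D3(BJ)/def2-SVP in the gas phase stands at 46.8 kcal/mol above the minimum at the reactant end of the path; C3-O2 is 1.67 Å long (bond order 0.63), C4-O2 is 1.83 Å long (0.37).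

That leaves the question of sequence for the two bonds to O2, which a pair of points cannot decide by itself. The analysis of the whole path does speak to it: along the path C3-O2 and C4-O2 change together.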